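Two bonds have to be made in `N#CC[N:4]=[N+:8]=[N-:7].C[C:1]#[C:9]c1cccc(F)c1>>C[c:1]1[n:4](CC#N)[n:8][n:7][c:9]1-c1cccc(F)c1`: N4-C1 and N7-C9. The drawing marks no bond as broken outright. Let us read the atoms off the board. N4, N8 and N7 are the three nitrogens of the azide chain, and N4 carries the cyanomethyl group. C1 and C9 are the two carbons of the alkyne; C1 carries a methyl group and C9 carries the fluorophenyl ring. So N4 ends up joined to C1, and N7 ends up joined to C9. The product, `Cc1c(-c2cccc(F)c2)nnn1CC#N`, has a new ring of five atoms, three nitrogens and two carbons, with the methyl group and the cyanomethyl group on neighbouring ring atoms.

As drawn, from left to right, this step is a 1,3-dipolar cycloaddition of an azide to an alkyne.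

We have a saddle point for this step, and we optimise it, along with the minima on both sides, at B3LYP-D3(BJ)/def2-SVP. Every other level on our board is a single point on those geometries. Now we write up what is open. How high is the barrier at the geometry's own level? What do the two other levels give for this saddle point? How far apart do the numbers stand, level by level?

Here the level is B3LYP-D3(BJ)/def2-SVP in the gas phase, energies are told in electronic energy and a barrier is measured from the separated molecules, save where something else is named. Starting there, the calculation gives a barrier that comes to 15.0 kcal/mol above the separated molecules, in electronic energy at B3LYP-D3(BJ)/def2-SVP in the gas phase. We keep the structures as they are and take the next level, which carries a barrier that comes to 19.2 kcal/mol above the separated molecules, in electronic energy at ωB97X-D/def2-SVP//B3LYP-D3(BJ)/def2-SVP in the gas phase. The third level on the board carries a barrier that comes to 20.6 kcal/mol above the separated molecules, in electronic energy at ωB97M-V/def2-TZVP//B3LYP-D3(BJ)/def2-SVP in the gas phase.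

Now the whole step, from the two reactants to the product. At the geometry's own level we write down a -73.0 kcal/mol reaction energy between the separate, relaxed molecules of the two sides, in electronic energy at B3LYP-D3(BJ)/def2-SVP in the gas phase. The next level assigns a -80.1 kcal/mol reaction energy between the separate, relaxed molecules of the two sides, in electronic energy at ωB97X-D/def2-SVP//B3LYP-D3(BJ)/def2-SVP in the gas phase. The third level assigns a -73.2 kcal/mol reaction energy between the separate, relaxed molecules of the two sides, in electronic energy at ωB97M-V/def2-TZVP//B3LYP-D3(BJ)/def2-SVP in the gas phase.

Back to the barrier, then. How far does it differ from level to level? We take the levels in the order we have used, each set against the geometry's own level. For the next level, from B3LYP-D3(BJ)/def2-SVP to ωB97X-D/def2-SVP//B3LYP-D3(BJ)/def2-SVP the barrier, counted from the separated molecules, rises by 4.2 kcal/mol; both barriers are in electronic energy in the gas phase. For the third level on the board, from B3LYP-D3(BJ)/def2-SVP to ωB97M-V/def2-TZVP//B3LYP-D3(BJ)/def2-SVP the barrier, counted from the separated molecules, rises by 5.6 kcal/mol; both barriers are in electronic energy in the gas phase.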